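I begin with what the four paths share. Every path starts from the same two molecules, `C/[N+:5]([CH2-:1])=[CH:2]\C` and `C/[CH:4]=[CH:7]/CO`. I read the dipole atom by atom. N5 carries a methyl group and a positive formal charge. C1 is a methylene end with a negative formal charge. C2 is joined to N5 by a double bond and carries a methyl group. The partner is an alkene. C4 carries a methyl group, and C7 carries the hydroxymethyl group.

One way of joining them, as drawn, is `C/[N+:5]([CH2-:1])=[CH:2]\C.C/[CH:4]=[CH:7]/CO>>C[N:5]1[CH2:1][C@H:7](CO)[C@@H:4](C)[C@H:2]1C`. I commit to the common frame. In every path two new carbon-carbon bonds form. C2-N5 drops to a single bond. C4-C7 drops to a single bond. The drawn product has a ring of five atoms: N5, C1, C2 and the two alkene carbons.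

Now the fork. The ends can pair in two ways. Path 1 and path 2 join C2 to C4 and C1 to C7. Path 3 and path 4 join C2 to C7 and C1 to C4. A second split goes by name. With methyl on the alkene as the reference group, path 1 and path 3 are endo, and path 2 and path 4 are exo. That gives four products. Path 1 ends in `C[C@@H]1[C@@H](CO)CN(C)[C@@H]1C`, path 3 in `C[C@@H]1CN(C)[C@H](C)[C@H]1CO`, path 4 in `C[C@@H]1[C@H](CO)[C@@H](C)CN1C` and path 2 in `C[C@H]1[C@H](CO)CN(C)[C@@H]1C`.

Three questions stay open. How far has each new bond come at each transition state? How high is each barrier? Does one new bond run ahead of its partner anywhere?

I need my yardstick now. By bond order is meant the Wiberg bond order in the IAO basis, by charge the IAO charge, at B3LYP-D3(BJ)/def2-SVP.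

I take path 1 with its endo shape. For its new bonds, C2-C4 stands at 26% of its change in bond order at the transition state of path 1, and C1-C7 stands at 25% of its change in bond order.

Path 3 has the other pairing. Its reacting atoms form a ring of five atoms, and its shape is endo. Here C2-C7 stands at 16% of its change in bond order at the transition state of path 3, and C1-C4 stands at 18% of its change in bond order.

Path 4 keeps that pairing. Its reacting atoms also form a ring of five atoms, and its shape is exo. I read its two bonds in the same way: C2-C7 stands at 22% of its change in bond order at the transition state of path 4, and C1-C4 stands at 23% of its change in bond order.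

Path 2 returns to the pairing of path 1, with the exo shape. In this case C2-C4 stands at 28% of its change in bond order at the transition state of path 2, and C1-C7 stands at 26% of its change in bond order.

The bonds are done. Now I turn to the energies. Unless something else is named, barriers are counted from the separated molecules and given in electronic energy, in the gas phase, at ωB97M-V/def2-TZVP//B3LYP-D3(BJ)/def2-SVP. The four barriers come out in rising order of the barrier in electronic energy above the separated molecules at ωB97M-V/def2-TZVP//B3LYP-D3(BJ)/def2-SVP in the gas phase: path 2, -3.9 kcal/mol; path 3, -2.6 kcal/mol, and path 4, -2.2 kcal/mol, and path 1, -1.8 kcal/mol, about the same.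

One pair needs a direct look. Path 2 is favoured over path 3, of the paths computed. For that pair, the barrier in electronic energy above the separated molecules at ωB97M-V/def2-TZVP//B3LYP-D3(BJ)/def2-SVP in the gas phase of path 3 lies 1.3 kcal/mol above that of path 2.

I give the two remaining paths the same direct look. The barrier in electronic energy above the separated molecules at ωB97M-V/def2-TZVP//B3LYP-D3(BJ)/def2-SVP in the gas phase of path 4 lies 1.7 kcal/mol above that of path 2. The barrier in electronic energy above the separated molecules at ωB97M-V/def2-TZVP//B3LYP-D3(BJ)/def2-SVP in the gas phase of path 2 lies 2.1 kcal/mol below that of path 1.

Now I set the transition states side by side, one question at a time. Does either new bond run ahead on the pairing of path 1 and path 2? C2-C4 and C1-C7 are about equally far along at the transition state of path 1, and C2-C4 and C1-C7 are about equally far along at the transition state of path 2. And on the other pairing? C1-C4 and C2-C7 are about equally far along at the transition state of path 3, and C1-C4 and C2-C7 are about equally far along at the transition state of path 4.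

Where on the way do these saddle points stand? The transition state is early in all four paths.

Next I look at the charge on the carbon that carries the methyl group in the dipole. In rising order of the charge on C2 at the transition state: path 4, -0.14 e, and path 3, -0.13 e, about the same; path 1, -0.10 e, and path 2, -0.08 e, about the same. I go on to the methylene end. The endo paths show C1 with a charge of -0.35 e at the transition state of path 1 and C1 with a charge of -0.32 e at the transition state of path 3. The exo paths show C1 with a charge of -0.32 e at the transition state of path 4 and C1 with a charge of -0.34 e at the transition state of path 2.

What remains is the far side of each path, the four products. In rising order of the reaction energy in electronic energy between the separate, relaxed molecules of the two sides at ωB97M-V/def2-TZVP//B3LYP-D3(BJ)/def2-SVP in the gas phase: path 2, -81.7 kcal/mol; path 3, -78.1 kcal/mol; path 4, -76.9 kcal/mol; path 1, -75.7 kcal/mol.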